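The bonds to be made and broken are named by the atom labels of `C=[C:4]1[O:5][C:1](=O)[C@@:3]1(C)COC(C)=O>>C=[C:4]=[O:5].CC(=O)OC[C:3](C)=[C:1]=O`. The step drawn here, read from left to right, is a [2+2] cycloreversion of a 4-alkylidene beta-lactone to two ketenes. The reactant, `C=[C:4]1[O:5][C:1](=O)[C@@:3]1(C)COC(C)=O`, holds one four-membered ring. In that ring C1 is bonded to O5, O5 to C4, C4 to C3, and C3 to C1. C1 is the carbonyl carbon of the lactone and carries an exocyclic oxygen by a double bond. C4 carries an exocyclic methylene group by a double bond. C3 carries a methyl group and an acetoxymethyl group, the latter attached through its methylene carbon, and with its four different neighbours C3 is a stereocentre as drawn. Two bonds break: C3-C4 and C1-O5. No bond joins atoms that are apart in the reactant. C3-C1 rises to a double bond, and O5-C4 rises to a double bond. One product is the unsubstituted ketene `C=[C:4]=[O:5]`, in which C4 stands between the methylene carbon and O5. The other is the disubstituted ketene `CC(=O)OC[C:3](C)=[C:1]=O`, in which C1 stands between C3 and its oxygen. C3 has three neighbours there and is no longer a stereocentre. Neither product holds a ring. The comparison is of electronic energies in the gas phase; by reaction energy is meant the difference between the separate, relaxed molecules of the two sides; the geometries come from B3LYP-D3(BJ)/def2-SVP and stay the same at both levels. At B3LYP-D3(BJ)/def2-SVP this step's reaction energy is 29.8 kcal/mol; at B3LYP-D3(BJ)/def2-TZVP it is 23.0 kcal/mol: a shift of -6.8 kcal/mol. Among the 54 steps counted for this class, shifts run from -7.4 kcal/mol to -6.0 kcal/mol in eight cases of ten, with a median of -6.3 kcal/mol; this step is among those counted and lies inside that span. As to a further step of the class, its reaction energy at B3LYP-D3(BJ)/def2-SVP less 6.3 kcal/mol stands for the one at B3LYP-D3(BJ)/def2-TZVP, usually to within 1.1 kcal/mol, that span's farthest reach from its median; the margin tells how well the one level can stand in for the other in this class, not how accurate either is. Applied to this step, the rule turns 29.8 kcal/mol into 23.5 kcal/mol (less 6.3 kcal/mol), where B3LYP-D3(BJ)/def2-TZVP gives 23.0 kcal/mol; 0.5 kcal/mol apart, inside the margin.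

How often such an estimate holds was counted on some computed cases of the class; for further cases it may hold less often.

With the geometries unchanged, a better level, ωB97M-V/def2-TZVP, gives this step a reaction energy of +30.2 kcal/mol.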